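Start at the reactant end of the path, with every bond still as drawn: `N#CC[N:8]=[N+:6]=[N-:5].COC[C:9]#[CH:2]>>COC[c:9]1[n:5][n:6][n:8](CC#N)[cH:2]1`. As drawn, from left to right, this step is a 1,3-dipolar cycloaddition of an azide to an alkyne.

Take the azide, `N#CC[N:8]=[N+:6]=[N-:5]`. Its three nitrogens form a chain: N8 at the substituted end, N6 in the middle with the formal plus charge, N5 at the free end with the formal minus charge. N8 is the one nitrogen of the three that carries a substituent, a cyanomethyl group: a methylene joined to N8 on one side and to a cyano group on the other.

Now the alkyne, `COC[C:9]#[CH:2]`. C2-C9 is its triple bond. C2 is the terminal carbon and carries one hydrogen. C9 is the internal carbon and carries a methoxymethyl group: a methylene joined to C9, then an ether oxygen, then a methyl group. So the two alkyne carbons differ as drawn, a hydrogen on C2 and a carbon substituent on C9.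

Next, match the ends of the two molecules. The substituted nitrogen N8 pairs with the hydrogen-bearing carbon C2, and the free nitrogen N5 pairs with the substituted carbon C9. Two bonds form, N8-C2 and N5-C9, and no bond breaks.

The product is `COC[c:9]1[n:5][n:6][n:8](CC#N)[cH:2]1`. It is drawn with a five-membered ring of three nitrogens in a row and two carbons. Going round that ring, the atoms are C9, N5, N6, N8, C2, and then C9 again. N8 keeps the cyanomethyl group, C9 keeps the methoxymethyl group, and C2 keeps its hydrogen. N5 and N6 carry no substituent.

Each group reaches its reacting atom through a methylene: one methylene stands between N8 and the cyano carbon, and another stands between C9 and the ether oxygen. The carbon-nitrogen triple bond of the cyano group and the ether linkage are the same in reactant and product.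

N6-N5 is a bond at both ends of the step, inside the azide chain and then inside the ring. C2-C9 is likewise a bond at both ends, the triple bond of the alkyne and then a ring bond.

How far a bond has come means the share that it has made of its change in Wiberg bond order between the path's two ends; energies are electronic, at B3LYP-D3(BJ)/def2-SVP, in the gas phase, counted from the complex of the two partners. 17.7 kcal/mol up to the saddle point, -69.9 kcal/mol from end to end of the path. The saddle point has N8-C2 at 2.21 Å (bond order 0.27) and N5-C9 at 2.18 Å (bond order 0.29). The 145 steps of its class, computed alike, have a median of 22% for how far the two forming bonds have come at the saddle point, and eight of ten lie between 21% and 24%; here it is 21% on the mean: this step lies at the lower edge of that span, within a point of its end. Up to a reaction energy of -66.6 kcal/mol, their median, these steps make up the more downhill half, with saddle points at a median of 21%; the other half at 22%: within a point of each other: in this class the two halves do not part; this step is of the more downhill half. Beside two other classes computed alike, from the most downhill on, each with its median reaction energy and the median of how far the bonds have come at its saddle points: this step's own class, 145 steps: -66.6 kcal/mol, 22%; 43 steps of the kind a 4 pi electrocyclic ring closure of a pentadienyl cation: -19.5 kcal/mol, 29%; 49 steps of the kind a loss of carbon monoxide from a pyrrole-2,3-dione to an imidoylketene: +39.7 kcal/mol, 75%. Eight of ten or more of the steps of this step's class keep within 2 points of its median; allow for as much on a next step of the class. At the more reliable ωB97M-V/def2-TZVP the median reaction energy for the loss of carbon monoxide from a pyrrole-2,3-dione to an imidoylketene would be about +31 kcal/mol in place of +39.7 kcal/mol.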